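Here are the bonds I have to track, on this drawing: `O=C(O)C1=C[C@H]([OH:5])CC1.Cn1cc[n+:8]([C:1](C)=O)c1.C[C:7](=O)[O-:4]>>C[C:1](=O)[O:5][C@H]1C=C(C(=O)O)CC1.C[C:7](=O)[OH:4].Cn1cc[n:8]c1`. O5-C1 has to form. H5-O4 has to form. C1-N8 has to break. O5-H5 has to break. I commit to that list and check each atom against it.

As drawn, the step is an acyl transfer from an acyl imidazolium ion to an alcohol, with a carboxylate taking the proton.

Now the atoms, one partner at a time. The substrate is `O=C(O)C1=C[C@H]([OH:5])CC1`. It has a five-membered carbon ring with one double bond in the ring. One carbon of that double bond carries the carboxylic acid group. O5 is the hydroxyl oxygen, and it carries H5. Its ring carbon stands next to the other carbon of the double bond.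

The acetyl methylimidazolium is `C[C:1](=O)[n+:8]1ccn(C)c1`. C1 is its carbonyl carbon. C1 bears a methyl group and a doubly bonded oxygen, and it is bonded to N8 of the ring. The formal positive charge is drawn on N8.

The acetate is `C[C:7](=O)[O-:4]`. O4 carries the formal negative charge, and C7 is the carboxylate carbon. On the other side I write the ester `CC(=O)O[C@H]1C=C(C(=O)O)CC1`, the acid `CC(=O)O` and the neutral ring `Cn1ccnc1`.

So O5 has to trade H5 for C1, and three molecules meet at one site. I need answers to some plain questions. At the transition state, is H5 nearer to O5 or to O4? How far apart are O5 and C1? How much of the bond between C1 and N8 remains?

I take the pictures side by side. For the bonds that break, the reactant has a C1-N8 separation of 1.45 Å at the start of the path and O5-H5 at 0.99 Å at the reactant end. The saddle point shows 1.90 Å for O5-C1 and 1.15 Å for H5-O4 and 1.52 Å for C1-N8 and 1.27 Å for O5-H5. For the bonds that form, the product has O5-C1 measuring 1.37 Å at the product end of the path and H5-O4 at 0.97 Å at the path's product end.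

Next I want bond orders. I note that the Wiberg bond orders stem from GFN2-xTB. Around the acetyl carbon, the calculation returns a bond order of 0.37 for O5-C1 in the transition structure, beside a bond order of 0.82 for C1-N8. Around the proton, I read a bond order of 0.34 for O5-H5, beside a bond order of 0.49 for H5-O4. What about the bond between O4 and its carboxylate carbon? The computed structure has a bond order of 1.23 for C7-O4.

What is the barrier, and where does the step come out? I fix the frame for the energies: gas-phase electronic energy is meant, measured from the path's first minimum; at the reactant end the molecules lie together as a single complex. OrbMol v2 (a neural network potential) gave the energies and geometries. The potential aims to copy ωB97M-V/def2-TZVPD. A small network taught on like steps at the potential's target DFT level adjusted the electronic energies and left the geometries unchanged. This step has a 13.7 kcal/mol barrier. On the product side I write down an energy of reaction of -13.4 kcal/mol between the path's two minima, with the products still together as one complex. The start is one located arrangement of the partners, in one conformer, which need not be the lowest. Electronic energies include no zero-point energy, and a hydrogen moves in this step. The path ends with the imidazole off the carbon, and a shallow adduct in between cannot be ruled out at the reference level.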